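Read from the drawing of `FC(F)[C:2]([CH:9]=[C:1]=[O:8])=[O:7].C[C:3]#[C:4]C>>C[c:3]1[o:7][c:2](C(F)F)[cH:9][c:1](=[O:8])[c:4]1C`, the carbonyl carbon C2 bears a difluoromethyl group, its neighbour C9 bears one hydrogen, and C3 and C4, the two ends of the triple bond, each bear a methyl group. As drawn, from left to right, this step is a [4+2] cycloaddition of an alpha-oxoketene with an alkyne to a 4H-pyran-4-one.

The first partner, `FC(F)[C:2]([CH:9]=[C:1]=[O:8])=[O:7]`, is a short chain. It runs from the carbonyl oxygen O7 through C2 and C9 to the ketene carbon C1. O7 is bonded to C2 alone and carries no further group. C1 has two neighbours, C9 and O8, and is doubly bonded to each of them as drawn. The difluoromethyl carbon stands on C2 and is itself no reacting atom. The second partner, `C[C:3]#[C:4]C`, carries the same group on each alkyne carbon, and only the labels C3 and C4 tell the two ends apart.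

Two bonds form. O7-C3 joins the carbonyl oxygen of the first partner to one alkyne carbon, and C1-C4 joins the ketene carbon to the other alkyne carbon. Both are made in the same step, and no bond breaks outright. The remaining changes are changes of bond order within the chain and the alkyne. O7-C2 drops to a single bond. C9-C1 drops to a single bond. C2-C9 rises to a double bond. C3-C4 is a triple bond in the alkyne and a double bond in the product. O8 is drawn doubly bonded to C1 on both sides of the arrow.

The product, `C[c:3]1[o:7][c:2](C(F)F)[cH:9][c:1](=[O:8])[c:4]1C`, has a six-membered ring made of C3, O7, C2, C9, C1 and C4. O7 is the one ring oxygen and links C2 to C3. C1 is the ring carbonyl carbon and carries O8 outside the ring. The difluoromethyl group remains on C2, the hydrogen on C9, and the methyl groups on C3 and C4, so that C9 is the one ring carbon that bears hydrogen.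

At B3LYP-D3(BJ)/def2-SVP in the gas phase: electronic energies, counted from the complex of the two partners; a bond's progress is the share made of its change in Wiberg bond order between the path's two ends. The step has a barrier of 19.6 kcal/mol and a reaction energy of -53.2 kcal/mol. The saddle point has O7-C3 at 2.43 Å (bond order 0.10) and C1-C4 at 1.84 Å (bond order 0.51). On the mean the two forming bonds have come 29% of their way at the saddle point; the 244 steps of its class computed alike show a median of 24%, eight of ten between 15% and 27%: this step lies over the upper end of that span. These steps split at their median reaction energy, -58.4 kcal/mol: the more downhill half has its saddle points at a median of 23%, the other half at 25%: in this class the bonds have come less far at the saddle points of the more downhill steps; this step is of the less downhill half. Beside two other classes computed alike, from the most downhill on, each with its median reaction energy and the median of how far the bonds have come at its saddle points: this step's own class, 244 steps: -58.4 kcal/mol, 24%; 44 steps of the kind an uncatalysed four-centre hydrosilylation of an imine: -28.9 kcal/mol, 46%; 386 steps of the kind a cheletropic loss of carbon monoxide from a cyclic ketone to a diene: +28.9 kcal/mol, 58%. In 0 of every 100 steps of this step's class the bond that stands in O7-C3's place is further along at the saddle point than the one in C1-C4's, in 67 the other way round; in 33 the two are level or no call can be made; in this step C1-C4 is the further along. Eight of ten or more of the steps of this step's class keep within 9 points of its median; allow for as much on a next step of the class; less far the more downhill that next step is.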